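The forecaster thought of a ketene closing onto an aldehyde carbonyl, with a four-membered lactone coming out of it. Partner A is `O=[C:5]=[CH:4]Br`, which bears C4 and C5, and partner B is `COC(=O)OC[CH:9]=[O:3]`, which bears O3 and C9. Drawn out, the job is plain: C4-C9 forms, C5-O3 forms, and the new ring holds C9, C4, C5 and O3. C4-C5 drops to a single bond, and C9-O3 drops to a single bond too. The bromine stays on C4, and the side chain with the carbonate group stays on C9.

The forecaster reasoned that C5 should be the electrophilic site, sitting between two cumulated double bonds. It reasoned that O3 should be the nucleophilic end of partner B. The forecaster expected O3 to reach for C5 ahead of the C4-C9 contact. It pictured an enolate-like C4 being caught by C9 as a later event. The forecaster assumed that the bromine on C4 would make partner A a better electrophile. The forecaster argued that the carbonate-bearing methylene group would make C9 a bit more electrophilic, though it would also make O3 slightly less nucleophilic. The forecaster judged that the step would still be demanding with no catalyst, since the aldehyde oxygen should be a weak nucleophile. The forecaster inferred a barrier from that, counted above the complex of the two partners. For the geometry the forecaster expected C5-O3 to be the shorter of the two forming bonds at the transition state, with C4-C9 still long. It pictured one bond essentially formed and the other only beginning. The forecaster concluded that the two bonds, averaged, would place the transition state in the central region of the path.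

Now the calculation. Traced along the reaction coordinate, the path runs in one stage. Start with the new carbon-carbon contact at the saddle point, where the optimised structure has a C4-C9 distance of 2.17 Å at the transition state. The forecast of 2.30 Å for C4-C9 was 0.13 Å too long, which counts as a hit. The carbon-oxygen contact that closes the ring comes next, with a C5-O3 distance of 1.91 Å. The forecast of 1.80 Å for C5-O3 was 0.11 Å too short, which counts as a hit. In the finished ring the calculation has a C4-C9 distance of 1.54 Å at the product end of the path and a C5-O3 distance of 1.37 Å.

Distances alone tell a chemist only part of the story. Charges are IAO charges and bond orders are Wiberg bond orders in the IAO basis, at B3LYP-D3(BJ)/def2-SVP. With those two yardsticks in hand, the next question is how far each bond has come. The two new bonds show a C4-C9 bond order of 0.35 at the transition state and a C5-O3 bond order of 0.34. The two drawn double bonds stand at a C4-C5 bond order of 1.33 and a C9-O3 bond order of 1.41. Set against their end points, C4-C9 has made 35% of its change in bond order, and C5-O3 has made 33% of its change in bond order. The calculation scores the pair with a synchronicity of 0.96 at the transition state. The forecaster's picture of one bond essentially formed and the other only beginning does not hold: the two are more evenly advanced than that. On average the two forming bonds stand at 34% of their change in bond order at the transition state. The blind forecast that the transition state would be central does not hold: the saddle point is early.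

Now to what the step costs and what it pays. The level is ωB97M-V/def2-TZVP//B3LYP-D3(BJ)/def2-SVP in the gas phase and the energies are given in electronic energy, unless something else is named; a barrier is counted from the complex of the two partners. Over the whole step the balance is a -31.2 kcal/mol reaction energy in electronic energy between the minima at the two ends of the path at ωB97M-V/def2-TZVP//B3LYP-D3(BJ)/def2-SVP in the gas phase. On the orbital side, the gap from the HOMO of partner A to the LUMO of partner B at B3LYP-D3(BJ)/def2-SVP, 5.5 eV, is larger than the gap from the HOMO of partner B to the LUMO of partner A at B3LYP-D3(BJ)/def2-SVP, 5.0 eV. What does it cost to bend each partner into its shape at the saddle point? The electronic distortion energy of partner A at B3LYP-D3(BJ)/def2-SVP in the gas phase, 17.0 kcal/mol, is larger than that of partner B, 9.6 kcal/mol. What comes back once the two touch is an electronic interaction energy of -11.8 kcal/mol between the two distorted partners at the transition state at B3LYP-D3(BJ)/def2-SVP in the gas phase. The 17.0 kcal/mol of electronic energy to distort partner A, the 9.6 kcal/mol of electronic energy to distort partner B and the electronic interaction energy of -11.8 kcal/mol between them add up to the barrier of 14.8 kcal/mol in electronic energy above the separated molecules at B3LYP-D3(BJ)/def2-SVP in the gas phase. The step itself comes out with a barrier of 23.8 kcal/mol in electronic energy above the complex of the two partners at ωB97M-V/def2-TZVP//B3LYP-D3(BJ)/def2-SVP in the gas phase. The blind forecast of 30.0 kcal/mol for the barrier in electronic energy above the complex of the two partners at ωB97M-V/def2-TZVP//B3LYP-D3(BJ)/def2-SVP in the gas phase was 6.2 kcal/mol too high.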